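`N#Cc1cccc(-c2cccc([C:1]3=[CH:7][C:8](=[O:5])[C:2](=[O:9])[O:6]3)c2)c1`

O6-C2 and C2-C8 are the two bonds that have to break, and none is drawn as forming. Trust the drawing no further than it goes: `N#Cc1cccc(-c2cccc([C:1]3=[CH:7][C:8](=[O:5])[C:2](=[O:9])[O:6]3)c2)c1>>N#Cc1cccc(-c2cccc([C:1]([CH:7]=[C:8]=[O:5])=[O:6])c2)c1.[C-:2]#[O+:9]`. As drawn, from left to right, this step is a loss of carbon monoxide from a furan-2,3-dione to an alpha-oxoketene.

The reactant `N#Cc1cccc(-c2cccc([C:1]3=[CH:7][C:8](=[O:5])[C:2](=[O:9])[O:6]3)c2)c1` holds a five-membered ring with two neighbouring carbonyl groups. Walk round that ring: O6 joins C1, C1 is double-bonded to C7, C7 joins C8, C8 joins C2, and C2 closes back on O6. C8 carries O5, C2 carries O9, and C1 carries the aryl group. C7 keeps its hydrogen on both sides of the arrow. The two benzene rings and the cyano group also stand unchanged on both sides. C2 is bonded to O6, C8 and O9, and it keeps O9 alone: it leaves as `[C-]#[O+]`, in which C2-O9 rises to a triple bond. The rest of the ring stays behind as `N#Cc1cccc(-c2cccc([C:1](=[O:6])[CH:7]=[C:8]=[O:5])c2)c1`, in which O6-C1 rises to a double bond, C8-C7 rises to a double bond and C7-C1 drops to a single bond.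

Now to what the calculation can be held to. Its terms come before any number: the level is B3LYP-D3(BJ)/def2-SVP in the gas phase and the energies are given in electronic energy, unless something else is named; a barrier is counted from the minimum at the reactant end of the path. As for the bonds, the bond orders are of Wiberg's kind, in the IAO basis and the charges are IAO charges.

Where do O6-C2 and C2-C8 stand low on the path? At 3% of the stretch of the path in which the bonds change the electronic energy at B3LYP-D3(BJ)/def2-SVP in the gas phase is 6.2 kcal/mol above the minimum at the reactant end of the path, with O6-C2 at 1.49 Å (bond order 0.86), C2-C8 at 1.62 Å (0.83).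

Where does the transition state lie? The transition state comes at 49% of the stretch of the path in which the bonds change. Judged by how far the bond changes have come, the transition state is late.

How high does the path climb there? The calculation gives a barrier in electronic energy above the minimum at the reactant end of the path at B3LYP-D3(BJ)/def2-SVP in the gas phase that comes to 28.0 kcal/mol. Beside it stands a barrier in electronic energy above the minimum at the reactant end of the path at ωB97M-V/def2-TZVP//B3LYP-D3(BJ)/def2-SVP in the gas phase that comes to 27.8 kcal/mol.

Can O6-C2 and C2-C8 be trusted to go as a pair, or does one of them move on its own schedule? Along the path C2-C8 lags behind O6-C2. Along the path the bonds change in one stage.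

How far apart do the two bonds sit on the path? O6-C2 reaches half of its change at 26% of the stretch of the path in which the bonds change, and C2-C8 reaches half of its change at 43% of that stretch.

And at the transition state itself, which of O6-C2 and C2-C8 has come further? O6-C2 is further along than C2-C8 at the transition state.

One more check on C2: what holds it to O6 and C8 once the transition state is passed? At 74% of the stretch of the path in which the bonds change the electronic energy at B3LYP-D3(BJ)/def2-SVP in the gas phase is 25.8 kcal/mol above the minimum at the reactant end of the path, with O6-C2 at 2.30 Å (bond order 0.12), C2-C8 at 2.40 Å (0.13). At 74% of that stretch the path is not yet at its end: the energy there lies 7.1 kcal/mol above the minimum at the product end of the path. The step carries a reaction energy in electronic energy between the minima at the two ends of the path at B3LYP-D3(BJ)/def2-SVP in the gas phase that comes to 18.7 kcal/mol.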